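Two bonds at silicon are at stake in `C/[CH:1]=[CH:2]/[CH2:9][SiH2:3]c1ccccc1>>C[C@H:1]([CH:2]=[CH2:9])[SiH2:3]c1ccccc1`: Si3-C1 has to be made and Si3-C9 has to be broken. As drawn, from left to right, this step is a 1,3-silyl shift of an allylsilane. The reactant, `C/[CH:1]=[CH:2]/[CH2:9][SiH2:3]c1ccccc1`, is an open chain of four carbons joined at one end to silicon. Read along the chain from that end, C9 is a methylene carbon bonded to Si3, and C2 and C1 are the two carbons of the double bond, each with one hydrogen. C1 also carries the methyl group that ends the chain. The double bond is drawn trans, with C9 and the methyl group on opposite sides of it. Besides C9, Si3 carries a phenyl group and two hydrogens, and neither the phenyl ring nor the silicon-hydrogen bonds are among the bonds that change. No hydrogen passes from one atom to another, and reactant and product are isomers. C9 and C1 are both joined to C2 and have no bond to each other. C2 has no bond to silicon in either structure, and the change at this atom lies in its two carbon-carbon bonds: C2-C1 drops to a single bond, and C9-C2 rises to a double bond. In the product, `[CH2:9]=[CH:2][C@@H:1](C)[SiH2:3]c1ccccc1`, Si3 is bonded to C1, and C9 is the methylene end of a vinyl group. C1 now bears Si3, the methyl group, one hydrogen and C2. These four differ, so C1 is a stereocentre, drawn in one configuration; the reactant as drawn has none. Both barriers are electronic energies in the gas phase, counted from the reactant at its lowest located minimum, on geometries from B3LYP-D3(BJ)/def2-SVP. -1.3 kcal/mol: by so much this step's barrier moves from B3LYP-D3(BJ)/def2-SVP, 48.7 kcal/mol, to B3LYP-D3(BJ)/def2-TZVP, 47.4 kcal/mol. For that change the class's median is -1.3 kcal/mol over 34 steps computed alike; eight of ten lie between -1.6 kcal/mol and -1.1 kcal/mol; this step lies inside that span. For a next step of this class computed alike: add the class's median to the barrier at B3LYP-D3(BJ)/def2-SVP and allow for 0.3 kcal/mol: so near the sum came to the barrier at B3LYP-D3(BJ)/def2-TZVP in eight of ten or more of these steps. For this step too the sum came within the allowance: 47.4 kcal/mol, 0.0 kcal/mol from its barrier at B3LYP-D3(BJ)/def2-TZVP.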